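What sits on the atoms that react, and what has to be known about them? The drawing is the place to begin: `Cl[C:3]([CH:9]=[CH2:2])=[CH2:4].FC[CH:8]=[O:6]>>FC[C@@H:8]1[CH2:2][CH:9]=[C:3](Cl)[CH2:4][O:6]1`. In `[CH2:2]=[CH:9][C:3](=[CH2:4])Cl` a chlorine sits on C3, which is bonded to C9 and to the methylene end C4, while C9 is bonded to the methylene end C2. In `[O:6]=[CH:8]CF` a fluoromethyl group sits on the aldehyde carbon C8, which carries O6.

Which bonds must change? Two bonds form, C2-C8 and C4-O6, and the product is a six-membered ring with O6 as its one ring oxygen. C9-C3 rises to a double bond, while C2-C9, C3-C4 and C8-O6 each drops to a single bond. The chlorine stays on C3.

As drawn, from left to right, this step is a hetero-Diels-Alder reaction of a diene with a heterodienophile.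

What would one expect from these structures alone? The forecaster reasoned that a carbonyl group is a poor dienophile compared with an activated alkene. It reasoned that the fluoromethyl group should help somewhat. The chlorine on C3 was expected to work against that help. For the energy of the whole step, the forecaster reasoned that two pi bonds are traded for two sigma bonds. That trade should run downhill, and it should run less so than an all-carbon ring closure because the carbonyl pi bond would be costly to break.

As for the convention behind the numbers, the level is ωB97M-V/def2-TZVP//B3LYP-D3(BJ)/def2-SVP in the gas phase, the energies are given in electronic energy and a barrier is counted from the separated molecules, unless something else is named. The optimised transition state is exo, with the reacting atoms in a ring of six atoms. For this saddle point the calculation gives a 25.7 kcal/mol barrier above the separated molecules, in electronic energy at ωB97M-V/def2-TZVP//B3LYP-D3(BJ)/def2-SVP in the gas phase. The blind forecast of 27.0 kcal/mol for the barrier in electronic energy above the separated molecules at ωB97M-V/def2-TZVP//B3LYP-D3(BJ)/def2-SVP in the gas phase lies 1.3 kcal/mol over the calculated value and counts as a hit.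

But from where should the climb be counted? The two partners can also meet in a complex, and from that minimum the same saddle point stands at a 27.1 kcal/mol barrier above the complex of the two partners, in electronic energy at ωB97M-V/def2-TZVP//B3LYP-D3(BJ)/def2-SVP in the gas phase. How far apart do the two zeros lie on the level of the geometries? Counted from the complex of the two partners the barrier in electronic energy at B3LYP-D3(BJ)/def2-SVP in the gas phase is 2.6 kcal/mol higher than counted from the separated molecules. One caution: in a basis of this size each partner borrows the other's basis functions once the two are close, which lowers the complex and the transition state by a few kcal/mol against the separated molecules (basis-set superposition).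

What happens if only the level is exchanged? With the saddle point and the minima on both sides kept as optimised at B3LYP-D3(BJ)/def2-SVP, the barrier in electronic energy above the separated molecules in the gas phase comes to 19.8 kcal/mol at B3LYP-D3(BJ)/def2-SVP, 25.3 kcal/mol at M06-2X/def2-TZVP, 23.7 kcal/mol at ωB97X-D/def2-SVP and 25.7 kcal/mol at ωB97M-V/def2-TZVP. How large is each shift against the level of the geometries? With B3LYP-D3(BJ)/def2-SVP as the reference, M06-2X/def2-TZVP//B3LYP-D3(BJ)/def2-SVP gives a barrier, counted from the separated molecules, that is 5.5 kcal/mol higher, in electronic energy in the gas phase. With B3LYP-D3(BJ)/def2-SVP as the reference, ωB97X-D/def2-SVP//B3LYP-D3(BJ)/def2-SVP gives a barrier, counted from the separated molecules, that is 3.9 kcal/mol higher, in electronic energy in the gas phase.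

Does a surrounding continuum move the barrier? At B3LYP-D3(BJ)/def2-SVP, in electronic energy, a conductor-like polarizable continuum model of acetonitrile in place of the gas phase moves the barrier, counted from the separated molecules, by 0.9 kcal/mol: the two values count as about the same. At B3LYP-D3(BJ)/def2-SVP, in electronic energy, the SMD (solvation model based on density) continuum model of acetonitrile in place of the gas phase moves the barrier, counted from the separated molecules, by 0.1 kcal/mol: the two values count as about the same. At B3LYP-D3(BJ)/def2-SVP, in electronic energy, a conductor-like polarizable continuum model of toluene in place of the gas phase moves the barrier, counted from the separated molecules, by 0.5 kcal/mol: the two values count as about the same. At B3LYP-D3(BJ)/def2-SVP, in electronic energy, the SMD (solvation model based on density) continuum model of toluene in place of the gas phase moves the barrier, counted from the separated molecules, by 0.1 kcal/mol: the two values count as about the same.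

Where, finally, does the step lead? The path has a -29.1 kcal/mol reaction energy between the minima at the two ends of the path, in electronic energy at ωB97M-V/def2-TZVP//B3LYP-D3(BJ)/def2-SVP in the gas phase. It also has a -28.1 kcal/mol reaction energy between the minima at the two ends of the path, in electronic energy at B3LYP-D3(BJ)/def2-SVP in the gas phase. The step shows a -30.5 kcal/mol reaction energy between the separate, relaxed molecules of the two sides, in electronic energy at ωB97M-V/def2-TZVP//B3LYP-D3(BJ)/def2-SVP in the gas phase. The blind forecast of -19.0 kcal/mol for the reaction energy in electronic energy between the separate, relaxed molecules of the two sides at ωB97M-V/def2-TZVP//B3LYP-D3(BJ)/def2-SVP in the gas phase lies 11.5 kcal/mol over the calculated value.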